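Student: How high is the barrier when `[H]/N=C(\CC)CO` gives off ethane, and what does the transition state look like?

The forecaster could see the drawn structures, the list of bonds that change, the level and the medium. It could see no energy, no length and no bond order. The step is `[H]/N=[C:5](/C[OH:8])[CH2:9]C>>[H]/N=[C:5]1/C[O:8]1.C[CH3:9]`. In the reactant the imine carbon C5 carries the ethyl group through C9 and a hydroxymethyl group whose oxygen is O8, and O8 bears H8. In the products O8 is bonded to C5 in a three-membered ring, `[H]/N=[C:5]1/C[O:8]1`, and the former H8 sits on C9 in `C[CH3:9]`. Two bonds form, C9-H8 and C5-O8. Two bonds break, O8-H8 and C9-C5. At the saddle point the reacting atoms form a ring of four.

The forecaster reasoned that an unactivated carbon-carbon sigma bond has to be cleaved. It thought that C9 would take on carbanion-like or radical-like character with nothing to stabilise it. It pictured the hydrogen being handed across a cramped four-atom cycle while O8 would also be tied into the closing small ring. In the forecaster's view the imine group should give little help, and it expected poor orbital alignment for substitution at that carbon. The forecaster concluded that the barrier should be very high. For the hydrogen, the forecaster argued that the developing carbanion would be very basic, so that the transfer from O8 to C9 should be begun but incomplete. It expected O8-H8 to be stretched somewhat and C9-H8 to be well above its final length. The forecaster assumed that the changes among the heavy atoms would be advanced, and it expected a late transition state.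

The saddle point and the energies are the RGD1 data set's: electronic energies at B3LYP-D3/TZVP in the gas phase, each side as the set optimised it, each molecule on its own. The set assigned the saddle point to this reaction with a trained classifier and reports no path followed from it at a DFT level. Bond orders (Wiberg, IAO basis) and IAO charges are ours, at B3LYP-D3(BJ)/def2-SVP on the set's geometries.

Take the hydrogen to begin with. The optimised saddle point has an O8-H8 distance of 1.39 Å at the transition state. The forecast of 1.25 Å for O8-H8 came out 0.14 Å too short, which counts as a hit. On the carbon side of the same hydrogen, the geometry shows a C9-H8 distance of 1.24 Å. The forecast of 1.45 Å for C9-H8 came out 0.21 Å too long.

Now the heavy atoms, where the structure has a C9-C5 distance of 2.32 Å and a C5-O8 distance of 2.41 Å. Lengths alone do not tell you how much of each bond is there, and the bond orders speak to that. On the two breaking bonds: O8-H8 stands at 67% of its change in bond order, and C9-C5 stands at 75% of its change in bond order. For the two forming ones: C9-H8 stands at 62% of its change in bond order, and C5-O8 stands at 16% of its change in bond order. Over the whole set, the four forming and breaking bonds have made 55% of their change in bond order on average. As to where the saddle point lies between the two sides: the blind forecast that the transition state would be late does not hold: the saddle point is central.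

That leaves the energies. The products come with a reaction energy that comes to 33.6 kcal/mol. For the way back, the calculation gives a 46.3 kcal/mol reverse barrier above the separate products. In the forward direction, which is what you asked about, there is a barrier of 79.9 kcal/mol above the reactant. The blind forecast of 100.0 kcal/mol for the barrier came out 20.1 kcal/mol too high.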